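Which bonds have to be made and broken, named by their atom labels? Read them off the reaction as drawn: `C[C:9]#[N+:6][N-:1]/[CH:3]=[N:5]/c1cc(F)cc(F)c1>>C[c:9]1[n:6][n:1][cH:3][n:5]1-c1cc(F)cc(F)c1`. The step drawn here, read from left to right, is a ring closure of an N-imidoyl nitrile imine to a 4H-1,2,4-triazole. What do you see on the left? You see an open chain. C9 carries a methyl group and is triple-bonded to N6, which bears a formal positive charge. N6 is joined to N1, which bears a formal negative charge. N1 is singly bonded to C3, a carbon with one hydrogen, and C3 is double-bonded to N5. N5 carries a phenyl ring with a fluorine at each meta position. And on the right? You see a five-membered ring of C9, N6, N1, C3 and N5, with no formal charge on any atom. Which bond is new? C9-N5 forms, and no bond breaks. What becomes of the others? C3-N5 drops to a single bond, and N1-C3 rises to a double bond. C9-N6, triple on the left, is drawn double on the right. One level serves throughout, B3LYP-D3(BJ)/def2-SVP, and the energies are electronic; barriers are heights above the reactant at its lowest located minimum; the structures are the gas-phase ones throughout, and a solvent model is laid on them in single-point calculations. This step's barrier is 6.3 kcal/mol in the gas phase and 7.3 kcal/mol in a conductor-like polarizable continuum model of acetonitrile, and the shift is +1.0 kcal/mol. Among the steps counted for the class, 65 in all, this change of medium moves the barrier by +0.9 kcal/mol in the median; +0.1 kcal/mol to +1.4 kcal/mol covers eight of ten steps; this step, itself counted, lies within that span. With a further step of the class in view, add 0.9 kcal/mol to its barrier in the gas phase to estimate the one in the conductor-like model of acetonitrile; that estimate has a margin of 0.8 kcal/mol, the farthest that the span runs from its median; the margin is as wide as the shift scatters in the class and says nothing of a model's accuracy; the margin of this class is larger than half of its median shift (0.8 kcal/mol against 0.9 kcal/mol): in eight of ten counted steps the barrier shifts the same way, by +0.1 kcal/mol at one end and +1.4 kcal/mol at the other, so the class gives the direction and not the size. This step's barrier by the rule is 6.3 kcal/mol plus 0.9 kcal/mol, which is 7.2 kcal/mol, and the calculation in the conductor-like model of acetonitrile has 7.3 kcal/mol; the gap, 0.1 kcal/mol, lies inside the margin; the barrier in the gas phase, left as it is, lies 1.0 kcal/mol from the value computed in the conductor-like model of acetonitrile.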